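Looking at `CO/[CH:10]=[CH:3]/[CH:4]=[CH:6]\[CH:11]=[C:5](\C)[CH3:7]>>CO[CH2:10]/[CH:3]=[CH:4]\[CH:6]=[CH:11]/[C:5](C)=[CH2:7]`, which bonds have to be made and broken to take H7 from C7 to C10?

As drawn, from left to right, this step is a [1,7]-sigmatropic hydrogen shift.

Two bonds to hydrogen change outright: H7-C7 breaks and H7-C10 forms. Every other change lies in the carbon chain between those two atoms, and reading that chain takes some patience.

Take the reactant from its left end. A methoxy group sits on C10, which also bears one hydrogen, and C10 is doubly bonded to C3. C3 is joined by a single bond to C4, C4 is doubly bonded to C6, C6 is joined by a single bond to C11, and C11 is doubly bonded to C5. C5 carries two methyl groups: one is unlabelled, and the other is C7, which holds H7 among its three hydrogens. The reactant is an open chain with three alternating double bonds and no ring. As drawn, the oxygen and C4 lie trans across C3-C10, C3 and C11 lie cis across C6-C4, and C6 and C7 lie cis across C5-C11.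

Now the changes in the chain. C5-C11 drops to a single bond and C7-C5 rises to a double bond. C6-C4 drops to a single bond and C11-C6 rises to a double bond. C3-C10 drops to a single bond and C4-C3 rises to a double bond.

In the product, `[CH2:7]=[C:5](C)/[CH:11]=[CH:6]\[CH:4]=[CH:3]/[CH2:10]OC`, C10 is a saturated carbon bearing the methoxy group and two hydrogens, the former H7 being one of them. C7 is a methylene end on C5, which keeps its unlabelled methyl group. As drawn, C10 and C6 lie cis across C4-C3, and C4 and C5 lie cis across C11-C6.

Counted from the reactant at its lowest located minimum; in this class one molecule passes through the saddle point; all at B3LYP-D3(BJ)/def2-SVP in the gas phase, the geometries and harmonic frequencies too.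

Zero-point energy is what a molecule's vibrations keep at absolute zero; a barrier takes in its change from starting point to saddle point.

In electronic energy 29.4 kcal/mol, with zero-point energy 26.4 kcal/mol: this reaction's correction comes to -3.0 kcal/mol.

333 reactions of the class are counted: their median correction is -2.6 kcal/mol, and four of five run from -3.0 kcal/mol to -2.2 kcal/mol.

Among these reactions a correction of -2.6 kcal/mol brought the electronic barrier to the one with zero-point energy, within a margin of 0.4 kcal/mol, in at least four cases in five.

29.4 kcal/mol less 2.6 kcal/mol leaves 26.8 kcal/mol; computed: 26.4 kcal/mol; the gap, 0.4 kcal/mol, lies inside the margin.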